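Question: for the shift that turns `C=C[C@@H](OC#N)OC(F)(F)F` into `O=C=NC/C=C/OC(F)(F)F`, how high is the barrier, how long are the two changing sigma bonds at the saddle point, and where on the path does that point lie?

The forecaster could see the two drawn structures, the list of changing bonds and the method to be used; it could see no number from the calculation. The labelled reaction is `FC(F)(F)O[C@@H:9]([CH:3]=[CH2:6])[O:1][C:4]#[N:8]>>FC(F)(F)O/[CH:9]=[CH:3]/[CH2:6][N:8]=[C:4]=[O:1]`. As drawn, O1 links C9 to the cyano carbon C4, and C4 carries N8. C9 also bears the trifluoromethoxy group and the vinyl unit made of C3 and C6. In the product N8-C6 is a new bond and O1-C9 is lost. C9-C3 and O1-C4 rise to double bonds, C3-C6 drops to a single bond, and C4-N8 drops from a triple to a double bond. The reacting atoms O1, C4, N8, C6, C3 and C9 close a ring of six atoms at the transition state.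

The forecaster reasoned that the isocyanate end should be much more stable than the cyanate end. It reasoned that the migrated double bond would profit from standing next to the ether oxygen. A strongly downhill step of this kind was expected to have its transition state on the reactant side. The forecaster argued that the lone pair of the ether oxygen on C9 could feed into that carbon as the breaking bond stretches, so that this bond should loosen readily. Cleavage was therefore expected to run ahead of bond formation. The breaking bond should then be stretched past a single bond without full separation, while the forming contact should still be long. Both effects, in the forecaster's view, should keep the barrier on the low side for a shift of this type.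

Now the geometry. In the starting minimum the optimised structure has an O1-C9 distance of 1.47 Å at the reactant end of the path. At the saddle point the same contact appears as an O1-C9 distance of 2.03 Å at the transition state. On this breaking bond, the forecast of 2.05 Å for O1-C9 was 0.02 Å too long, which counts as a hit. The other end of the ring shows an N8-C6 distance of 2.51 Å, to be set beside an N8-C6 distance of 1.44 Å at the product end of the path. The blind forecast of 2.30 Å for N8-C6 at the transition state was 0.21 Å too short. The saddle point carries a single imaginary frequency of 236i cm-1.

For the energy a convention is needed: the level is ωB97X-D/def2-SVP//B3LYP-D3(BJ)/def2-SVP in the gas phase and the energies are given in electronic energy, unless something else is named; a barrier is counted from the minimum at the reactant end of the path. The climb from the cyanate comes out as a barrier in electronic energy above the minimum at the reactant end of the path at ωB97X-D/def2-SVP//B3LYP-D3(BJ)/def2-SVP in the gas phase that comes to 18.7 kcal/mol. As to its height, the blind forecast of 19.0 kcal/mol for the barrier in electronic energy above the minimum at the reactant end of the path at ωB97X-D/def2-SVP//B3LYP-D3(BJ)/def2-SVP in the gas phase was 0.3 kcal/mol too high, which counts as a hit. The whole step has a -31.3 kcal/mol reaction energy in electronic energy between the minima at the two ends of the path at ωB97X-D/def2-SVP//B3LYP-D3(BJ)/def2-SVP in the gas phase.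

What remains is the place of the saddle point on the path. For that, by bond order is meant the Wiberg bond order in the IAO basis, by charge the IAO charge, at B3LYP-D3(BJ)/def2-SVP. Bond by bond, O1-C9 has made 61% of its change in bond order at the transition state, and N8-C6 has made 15% of its change in bond order. In the calculation, on average the two forming and breaking bonds stand at 38% of their change in bond order. Regarding position, the blind forecast that the transition state would be early holds: the saddle point is early. For steps of this kind the more reliable ωB97M-V/def2-TZVP puts the reaction energy about 7 kcal/mol higher than ωB97X-D/def2-SVP does, which would make it about -24 kcal/mol for this step.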